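Start with the drawing, as you would at the board, and leave the energies aside for a moment. Here is the reaction with the boron group in place: `CS(=O)(=O)[N:8]=[N+:1]=[N-:6].COB(OC)[C:7]#[CH:3]>>COB(OC)[c:7]1[n:8](S(C)(=O)=O)[n:1][n:6][cH:3]1`. The azide `CS(=O)(=O)[N:8]=[N+:1]=[N-:6]` carries a methanesulfonyl group on N8, and N6 is its free end. The alkyne `[CH:3]#[C:7]B(OC)OC` has a hydrogen on C3 and a dimethoxyboryl group on C7. N8-C7 and N6-C3 are the two new bonds, and they close a ring of five atoms. What sits where in the product? C7 keeps its group and stands next to N8, while C3 keeps its hydrogen and stands next to N6.

Now change one thing. The second alkyne, `[CH:3]#[C:7]OCC`, has an ethoxy group on C7, and the azide stays as it was. So where is the change? It is bonded directly to C7, an atom that takes one of the new bonds, and C3 lies one atom beyond it.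

That leaves you with some questions. What does this exchange do to the barrier? How far has each new bond come at the transition state, and how evenly do the two change? Where does the step end?

You need the ground rules for the energies: the level is ωB97M-V/def2-TZVP//B3LYP-D3(BJ)/def2-SVP in the gas phase, the energies are given in electronic energy and a barrier is counted from the separated molecules, unless something else is named. In the calculation, going from the dimethoxyboryl member to the ethoxy member lowers the barrier in electronic energy above the separated molecules at ωB97M-V/def2-TZVP//B3LYP-D3(BJ)/def2-SVP in the gas phase by 1.3 kcal/mol, from 15.6 kcal/mol to 14.3 kcal/mol.

Next, the transition states, and for these you need a measure: the bond orders are of Wiberg's kind, in the IAO basis, at B3LYP-D3(BJ)/def2-SVP. The varied group sits on C7. The bond to ask about next is N8-C7. How far has it come? The share of its change in bond order that N8-C7 has made at the transition state of the dimethoxyboryl member, 18%, is larger than that at the transition state of the ethoxy member, 10%.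

And what about N6-C3, and the mean of the pair? The two members are about the same in the mean share of their change in bond order that the two forming bonds have made and the share of its change in bond order that N6-C3 has made, all at the transition state. Within the ethoxy member, which of the two bonds has come further? N6-C3 is further along than N8-C7 at the transition state of the ethoxy member.

How evenly do the two bonds change? The synchronicity at the transition state of the ethoxy member, 0.51, is smaller than that at the transition state of the dimethoxyboryl member, 0.77. Where on the path does the saddle point lie? The transition state is early in both members.

Where does the step end, once the ring is closed? The reaction energy in electronic energy between the separate, relaxed molecules of the two sides at ωB97M-V/def2-TZVP//B3LYP-D3(BJ)/def2-SVP in the gas phase for the ethoxy member, -68.1 kcal/mol, is lower than that for the dimethoxyboryl member, -63.7 kcal/mol.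

Take one last look at the barriers, now with the energies from the geometry optimisation itself: the barrier in electronic energy above the separated molecules at B3LYP-D3(BJ)/def2-SVP in the gas phase for the dimethoxyboryl member, 6.7 kcal/mol, and that for the ethoxy member, 5.9 kcal/mol, are about the same.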